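`[CH2:5]=[CH:9][CH:6]=[CH2:7].C/[N:1]=[CH:2]/C1CCC1`

The ring in which the bonds change holds six atoms: C5, C9, C6 and C7 of the diene `[CH2:5]=[CH:9][CH:6]=[CH2:7]`, and N1 and C2 of the dienophile `C/[N:1]=[CH:2]/C1CCC1`. Drawn whole, the reaction is `[CH2:5]=[CH:9][CH:6]=[CH2:7].C/[N:1]=[CH:2]/C1CCC1>>C[N:1]1[CH2:7][CH:6]=[CH:9][CH2:5][C@@H:2]1C1CCC1`. C5-C2 forms, and C7-N1 forms in the same step. C2-N1 drops to a single bond. C5-C9 drops to a single bond, C6-C7 drops to a single bond, and C9-C6 rises to a double bond. N1 keeps its methyl group and C2 keeps its cyclobutyl group, and the new ring carries one double bond, between C6 and C9.

Both paths make these same two bonds from the same two molecules. The fork lies in the names: they go by endo and exo, with the cyclobutyl group as the reference group. The endo path ends in `C[N:1]1[CH2:7][CH:6]=[CH:9][CH2:5][C@@H:2]1C1CCC1` and the exo path in `C[N:1]1[CH2:7][CH:6]=[CH:9][CH2:5][C@H:2]1C1CCC1`, two structures that are mirror images; the configuration drawn at C2 is arbitrary, since each path gives both enantiomers.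

For what follows, by bond order is meant the Wiberg bond order in the IAO basis, at B3LYP-D3(BJ)/def2-SVP. Three questions stand open. How long are the two new bonds at each transition state, and how far have they come? How high is each barrier? And what sets the two transition states apart?

The endo path passes through a saddle point with lengths of 2.25 Å for C5-C2 and 2.02 Å for C7-N1 at the endo transition state, and the two forming bonds have made 40% of their change in bond order on average. The same structure has a synchronicity of 0.89 at the endo transition state. The exo path passes through a saddle point with lengths of 2.50 Å for C5-C2 and 1.90 Å for C7-N1 at the exo transition state, and the two forming bonds have made 38% of their change in bond order on average. The same structure has a synchronicity of 0.68 at the exo transition state.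

Energies enter at this point, and the level is ωB97M-V/def2-TZVP//B3LYP-D3(BJ)/def2-SVP in the gas phase, the energies are given in electronic energy and a barrier is counted from the separated molecules, unless something else is named. In the calculation, going from the exo path to the endo path raises the barrier in electronic energy above the separated molecules at ωB97M-V/def2-TZVP//B3LYP-D3(BJ)/def2-SVP in the gas phase by 2.3 kcal/mol, from 23.4 kcal/mol to 25.7 kcal/mol. The exo path is favoured over the endo path, of the paths computed. Turning to the products of the two paths, the reaction energy in electronic energy between the separate, relaxed molecules of the two sides at ωB97M-V/def2-TZVP//B3LYP-D3(BJ)/def2-SVP in the gas phase on the exo path, -32.7 kcal/mol, and that on the endo path, -32.7 kcal/mol, are about the same.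

Where do the two saddle points differ? For the bond that closes at C2, C5-C2 at the endo transition state, 2.25 Å, is shorter than that bond at the exo transition state, 2.50 Å. For the bond that closes at N1, C7-N1 at the endo transition state, 2.02 Å, is longer than that bond at the exo transition state, 1.90 Å. On how far the forming bonds have come, the mean share of their change in bond order that the two forming bonds have made at the exo transition state, 38%, and that at the endo transition state, 40%, are about the same. And the synchronicity? The synchronicity at the endo transition state, 0.89, is larger than that at the exo transition state, 0.68. Within the exo structure, at the exo transition state, C5-C2 is less advanced than C7-N1. As for place along the path, the exo transition state is early, and the endo transition state is central.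

A second comparison of the barriers stands beside this one: the barrier in electronic energy above the separated molecules at B3LYP-D3(BJ)/def2-SVP in the gas phase on the endo path, 20.0 kcal/mol, is higher than that on the exo path, 18.0 kcal/mol.

Does the C7-N1 distance at the transition state go along with the barrier here? In this pair the lower barrier in electronic energy above the separated molecules at ωB97M-V/def2-TZVP//B3LYP-D3(BJ)/def2-SVP in the gas phase goes with the shorter C7-N1 distance at the transition state.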